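Question: which bonds change between the labelled atoms of `c1cncc(C[C:7](Cc2cccnc2)=[O+:6][O-:5])c1>>c1cncc(C[C:7]2(Cc3cccnc3)[O:5][O:6]2)c1`, and what barrier does the calculation give for this step?

C7 bears two identical arms, each a methylene carbon joined to a pyridine ring at the carbon meta to the ring nitrogen. As drawn, from left to right, this step is a closure of a carbonyl oxide to a dioxirane.

In the reactant `[O-:5][O+:6]=[C:7](Cc1cccnc1)Cc1cccnc1`, C7 has three neighbours: the two methylene carbons and O6, to which it is drawn with a double bond. O6 carries a formal positive charge and O5 a formal negative charge, and the molecule is neutral overall. O5 is terminal, with O6 as its sole neighbour, and C7 carries no hydrogen. Each methylene carbon bears two hydrogens. In the step, the new bond C7-O5 forms between the two ends of the three-atom chain C7, O6, O5. C7-O6 drops to a single bond. The product `c1cncc(C[C:7]2(Cc3cccnc3)[O:5][O:6]2)c1` contains a new three-membered ring of C7, O5 and O6, and both formal charges are gone from it. C7 now bears four single bonds, to O5, O6 and the two methylene carbons, and O5 and O6 each bear two single bonds.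

Barriers from the reactant at its lowest located minimum, in electronic energy, in the gas phase, on geometries optimised at B3LYP-D3(BJ)/def2-SVP. This step's barrier reads 22.8 kcal/mol at M06-2X/def2-TZVP and 20.1 kcal/mol at ωB97M-V/def2-TZVP, a move by -2.7 kcal/mol. In its class 32 steps are computed alike, median move -2.5 kcal/mol; eight of ten moves range from -2.8 kcal/mol to -2.3 kcal/mol: this step lies inside that span. What carries over to a next step computed alike is the barrier at M06-2X/def2-TZVP plus the class's median, with an allowance of 0.3 kcal/mol, as an estimate of the barrier at ωB97M-V/def2-TZVP: it held in eight of ten or more of these steps. Taken as it is, this step's barrier at M06-2X/def2-TZVP misses the one at ωB97M-V/def2-TZVP by 2.7 kcal/mol; with the median added the sum reads 20.3 kcal/mol and misses by 0.2 kcal/mol: within the allowance. This step belongs to the 32 steps counted.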